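On the lactone ring of `O=c1o[cH:7][cH:8][cH:9][cH:6]1`, C7 is bonded to the ring oxygen and C6 to the carbonyl carbon, while C8 and C9 link the two. On the alkene of `O=C/[CH:5]=[CH:3]/c1ccco1`, the aldehyde group sits on C5 and the furan ring sits on C3. The step as drawn is `O=c1o[cH:7][cH:8][cH:9][cH:6]1.O=C/[CH:5]=[CH:3]/c1ccco1>>O=C[C@H:5]1[C@@H:6]2C(=O)O[C@@H:7]([CH:8]=[CH:9]2)[C@@H:3]1c1ccco1`. As drawn, from left to right, this step is a Diels-Alder reaction of a 2-pyrone with an alkene.

Two bonds form: C6-C5 forms at one end of the alkene and C7-C3 forms at the other. C5-C3 drops to a single bond. In the lactone ring C6-C9 drops to a single bond, C8-C7 drops to a single bond and C9-C8 rises to a double bond.

What should such a pairing cost? The forecaster reasoned that the ring carbonyl pulled density out of the lactone ring and that the aldehyde left C5 poor in electrons as well. It thought the furan ring gave some density back at C3. It judged the pairing mismatched, and it expected a barrier above that of a well-matched pair.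

The forecaster reasoned that C6 was the more nucleophilic end of the ring, and it mistook C5 for the more electrophilic alkene carbon, which is in fact C3, β to the aldehyde. It expected C6-C5 to change before C7-C3, since on that mistaken premise C3 would be the less activated carbon. The forecaster expected both bonds to be partly formed at a single transition state on a path of one stage. It pictured that transition state as central.

Turning to the calculation, what follows is electronic energy at B3LYP-D3(BJ)/def2-SVP in the gas phase, with each barrier counted from the complex of the two partners, wherever nothing else is named. By bond order is meant the Wiberg bond order in the IAO basis. The atoms to look at are C6 and C5 on one side, C7 and C3 on the other. Once 2% of the stretch of the path in which the bonds change lies behind, the electronic energy at B3LYP-D3(BJ)/def2-SVP in the gas phase has come to 9.5 kcal/mol above the complex of the two partners; C6-C5 measures 2.68 Å (bond order 0.05), C7-C3 measures 2.62 Å (0.06).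

Where does the transition state lie along this stretch? 51% of the stretch of the path in which the bonds change lies before the transition state. The blind forecast that the transition state would be central holds: early or late is judged here by the bond orders: on average the two forming bonds have come 45% of their way at the transition state (early under 40%, late over 60%), which makes it central; the place on the way, in per cent of the stretch, is a second measure. The transition state has the s-cis shape, with the oxygen of the carbonyl group on C5 on the same side of its bond to C5 as the double bond C5-C3.

How high is it? The calculation gives a 24.8 kcal/mol barrier in electronic energy above the complex of the two partners at ωB97M-V/def2-TZVP//B3LYP-D3(BJ)/def2-SVP in the gas phase. The path's own profile carries a 24.7 kcal/mol barrier in electronic energy above the complex of the two partners at B3LYP-D3(BJ)/def2-SVP in the gas phase. The blind forecast of 23.0 kcal/mol for the barrier in electronic energy above the complex of the two partners at B3LYP-D3(BJ)/def2-SVP in the gas phase proved 1.7 kcal/mol too low, which counts as a hit.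

In what sequence do the two forming bonds change? C6-C5 reaches half of its change at 57% of the stretch of the path in which the bonds change, and C7-C3 reaches half of its change at 53% of that stretch. The blind forecast that C6-C5 would change before C7-C3 along the path stays open: the calculation does not settle it. The forecast that the path would run in one stage holds: along the path the bonds change in one stage.

The bonds C6-C5 and C7-C3 come up again here. Once 98% of the stretch of the path in which the bonds change lies behind, the electronic energy at B3LYP-D3(BJ)/def2-SVP in the gas phase has come to 0.2 kcal/mol above the complex of the two partners; C6-C5 measures 1.72 Å (bond order 0.85), C7-C3 measures 1.60 Å (0.91). The point at 98% of that stretch is not the path's end: its energy stands 7.0 kcal/mol above the minimum at the product end of the path. Over the whole path stands a reaction energy of -6.8 kcal/mol in electronic energy between the minima at the two ends of the path at B3LYP-D3(BJ)/def2-SVP in the gas phase. On the same geometries the more reliable ωB97M-V/def2-TZVP gives this step a reaction energy of -17.6 kcal/mol.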